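`CC(=O)[N-:5]/[N+:6](C)=[N:4]/C(F)(F)F.C[C:8]#[CH:9]`

The acetyl group sits on N5, which bears the formal negative charge. N6 in the middle of the chain carries a methyl group and the formal positive charge, and the trifluoromethyl group sits on N4. In propyne the methyl group stands on C8, while C9 carries a hydrogen. The step as drawn is `CC(=O)[N-:5]/[N+:6](C)=[N:4]/C(F)(F)F.C[C:8]#[CH:9]>>CC(=O)[N:5]1[N:6](C)[N:4](C(F)(F)F)[CH:9]=[C:8]1C`. Two bonds form, N4-C9 and N5-C8. The product holds a ring of five atoms. As drawn, from left to right, this step is a 1,3-dipolar cycloaddition of an azimine to an alkyne.

How hard should this step be, judged from the structures alone? The forecaster reasoned that the acetyl group on N5 and the trifluoromethyl group on N4 would make both ends of the dipole less nucleophilic. It expected propyne to bring only a weak orbital interaction, and it guessed a barrier like that of a sluggish unactivated cycloaddition. The forecaster judged that two new nitrogen-carbon bonds should outweigh the lost pi bond and the delocalization of the dipole. It expected lone-pair repulsion between three adjacent ring nitrogen atoms to reduce that gain, and it guessed a reaction that would still run downhill.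

How high is the saddle point? The level is ωB97M-V/def2-TZVP//B3LYP-D3(BJ)/def2-SVP in the gas phase and the energies are given in electronic energy, unless something else is named; a barrier is counted from the separated molecules. The calculation finds a barrier of 13.9 kcal/mol in electronic energy above the separated molecules at ωB97M-V/def2-TZVP//B3LYP-D3(BJ)/def2-SVP in the gas phase. The blind forecast of 22.0 kcal/mol for the barrier in electronic energy above the separated molecules at ωB97M-V/def2-TZVP//B3LYP-D3(BJ)/def2-SVP in the gas phase lies 8.1 kcal/mol over the calculated value.

What happens to that number as the kind of energy changes? Zero-point energy comes in as the next term, which brings a barrier of 15.2 kcal/mol in electronic energy with zero-point energy above the separated molecules at ωB97M-V/def2-TZVP//B3LYP-D3(BJ)/def2-SVP in the gas phase. Enthalpy brings a barrier of 14.4 kcal/mol in enthalpy above the separated molecules at ωB97M-V/def2-TZVP//B3LYP-D3(BJ)/def2-SVP in the gas phase. The free energy brings a barrier of 27.5 kcal/mol in free energy (harmonic, 1 atm) above the separated molecules at ωB97M-V/def2-TZVP//B3LYP-D3(BJ)/def2-SVP in the gas phase. The treatment of low modes after Grimme gives each vibration an entropy between that of a harmonic oscillator and that of a free rotor, closer to the rotor the softer the vibration, while zero-point energy and enthalpy stay harmonic. With that treatment the step has a barrier of 27.5 kcal/mol in free energy (low modes after Grimme, 1 atm) above the separated molecules at ωB97M-V/def2-TZVP//B3LYP-D3(BJ)/def2-SVP in the gas phase. The change of standard state brings a barrier of 25.6 kcal/mol in free energy (harmonic, 1 M) above the separated molecules at ωB97M-V/def2-TZVP//B3LYP-D3(BJ)/def2-SVP in the gas phase. With both changes in place the step has a barrier of 25.6 kcal/mol in free energy (low modes after Grimme, 1 M) above the separated molecules at ωB97M-V/def2-TZVP//B3LYP-D3(BJ)/def2-SVP in the gas phase.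

Where does the count start? A second starting point gives a barrier of 19.6 kcal/mol in electronic energy above the complex of the two partners at ωB97M-V/def2-TZVP//B3LYP-D3(BJ)/def2-SVP in the gas phase. The same zero yields a barrier of 21.7 kcal/mol in free energy (low modes after Grimme, 1 M) above the complex of the two partners at ωB97M-V/def2-TZVP//B3LYP-D3(BJ)/def2-SVP in the gas phase. The distance between the two zeros is a question of its own. Counted from the complex of the two partners the barrier in electronic energy at B3LYP-D3(BJ)/def2-SVP in the gas phase is 8.5 kcal/mol higher than counted from the separated molecules. Keep basis-set superposition in mind: with a double-zeta basis, partners that sit close use each other's basis functions, so the complex and the saddle point both come out a few kcal/mol too low relative to the separated molecules.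

Where does the step lead? The path has a reaction energy in electronic energy between the minima at the two ends of the path at ωB97M-V/def2-TZVP//B3LYP-D3(BJ)/def2-SVP in the gas phase that comes to -60.6 kcal/mol. The same path has a reaction energy in electronic energy between the minima at the two ends of the path at B3LYP-D3(BJ)/def2-SVP in the gas phase that comes to -59.2 kcal/mol. The step has a reaction energy in electronic energy between the separate, relaxed molecules of the two sides at ωB97M-V/def2-TZVP//B3LYP-D3(BJ)/def2-SVP in the gas phase that comes to -66.3 kcal/mol. The blind forecast of -40.0 kcal/mol for the reaction energy in electronic energy between the separate, relaxed molecules of the two sides at ωB97M-V/def2-TZVP//B3LYP-D3(BJ)/def2-SVP in the gas phase lies 26.3 kcal/mol over the calculated value.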